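The groups around the reacting atoms can be read straight off the drawing: `C[C@@H]1CC=C2[C@@H]3[C@H](CC[C@](C)([OH:7])[C@H]3O)[C@@](C)(O)CC[C@]1(C)[C@@H]2C.CC(C)[C:4](=O)[n+:2]1ccc(N2CCCC2)cc1.CC(C)[C:8](=O)[O-:6]>>CC(C)[C:4](=O)[O:7][C@@]1(C)CC[C@H]2[C@@H](C3=CC[C@@H](C)[C@](C)(CC[C@]2(C)O)[C@@H]3C)[C@@H]1O.CC(C)[C:8](=O)[OH:6].c1c[n:2]ccc1N1CCCC1`. O7 is a tertiary hydroxyl oxygen: its carbon carries a methyl group and stands next to a ring carbon with a secondary hydroxyl group. C4 is the carbonyl carbon of an isobutyryl group, and it is bonded to N2, the positively charged nitrogen of a pyridine ring with a pyrrolidine ring on the carbon across from N2. O6 is the negatively charged oxygen of the isobutyrate, bonded to C8. On the product side, O7 carries the isobutyryl group, O6 holds the former H7, and the pyrrolidinopyridine is neutral. Between the two sides, O7-C4 and H7-O6 form, while C4-N2 and O7-H7 break.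

What happens here is an acyl transfer from an acyl pyridinium ion to an alcohol, with a carboxylate taking the proton.

The forecaster was shown the drawings, the changing bonds, the method and what was asked, and no number. The forecaster reasoned that the main cost would be pressing a tertiary oxygen onto a branched acyl carbon at a tetrahedral centre. The forecaster thought that neutralising the charge would help the step. The forecaster expected the basic carboxylate to have taken the proton largely from O7 at the saddle point, because O7 should become a strong nucleophile only with alkoxide character. To the forecaster, C4-N2 should be clearly stretched but unbroken as C4 turned tetrahedral.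

How long are the bonds in the calculation? For the bonds that break, the optimised reactant structure has C4-N2 at 1.46 Å at the path's reactant end and O7-H7 at 0.99 Å at the start of the path. The saddle point shows O7-C4 at 1.84 Å and H7-O6 at 1.29 Å and C4-N2 at 1.52 Å and O7-H7 at 1.14 Å. The guess of 1.08 Å for H7-O6 came out 0.21 Å too short. As for the leaving nitrogen, the forecast of 1.80 Å for C4-N2 was 0.28 Å too long. The new bonds stand at O7-C4 at 1.33 Å at the path's end and H7-O6 at 0.98 Å at the product end.

The bond orders are of Wiberg's kind, taken from GFN2-xTB. The saddle point carries an O7-C4 bond order of 0.42 at the saddle point and an H7-O6 bond order of 0.33. Of the bonds that break, it shows a C4-N2 bond order of 0.84 and an O7-H7 bond order of 0.51. On the carboxylate there is a C8-O6 bond order of 1.33.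

What is the barrier? Both geometries and energies come from OrbMol v2, a neural network potential. The potential approximates ωB97M-V/def2-TZVPD. A small network taught on like steps at the potential's target DFT level adjusted the electronic energies and left the geometries unchanged. Energies are gas-phase electronic energy, measured from the path's first minimum; at the start of the path the molecules lie together as a single complex. The calculation puts the step at a 10.0 kcal/mol barrier. The blind guess of 13.0 kcal/mol for the barrier proved 3.0 kcal/mol too high. For the whole step, the energy balance is a -22.9 kcal/mol reaction energy, from one end of the path to the other, where the products lie together as one complex. The barrier starts from one conformer and arrangement of the partners, and a lower one may exist. Electronic energies hold no zero-point energy, while a hydrogen moves in this step. Not drawn is a hydrogen bond at all three points, from a hydroxyl hydrogen that stays on its atom to a carbonyl oxygen. The path ends with the pyridine off the carbon, and a shallow adduct in between cannot be ruled out at the reference level.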